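Which bonds are made and which are broken, and between which labelled atoms, is read from the drawn reaction `COC(=O)[c:10]1[n:1][n:4][cH:6][n:3][n:9]1.C[C:11]#[C:2]C(F)(F)F>>COC(=O)[C@:10]12[N:1]=[N:4][C@H:6]([N:3]=[N:9]1)[C:11](C)=[C:2]2C(F)(F)F`. As drawn, from left to right, this step is a Diels-Alder reaction of an azine with an alkyne. The azine is a six-membered ring of four nitrogen atoms and two carbon atoms, each carbon lying between two nitrogen atoms. One ring carbon, C10, bears a methyl ester group; the other, C6, bears a hydrogen. The alkyne is a four-carbon chain in which C11 and C2 are joined by the triple bond, C11 carries a methyl group and C2 carries a trifluoromethyl group. The product is one bicyclic molecule holding all the atoms of both reactants, with C10 and C6 as its bridgeheads and three bridges of two atoms each spanning them. Two bonds form. C10-C2 is a new bond between the ester-bearing carbon of the azine and the trifluoromethyl-bearing carbon of the alkyne. C6-C11 is a new bond between the hydrogen-bearing carbon of the azine and the methyl-bearing carbon of the alkyne. No bond breaks outright. C10-N1, C10-N9, N4-C6 and N3-C6 each drop to a single bond. N1-N4 and N9-N3 each rise to a double bond, and these two pairs make up the nitrogen bridges. The carbon bridge is C2-C11, which drops from a triple bond to a double bond. In the product, C10 has the ester carbon, N1, N9 and C2 as neighbours, and C6 has hydrogen, N3, N4 and C11. A reaction energy is the difference between the separate, relaxed molecules of the two sides; electronic energies in the gas phase are used throughout; the geometries come from B3LYP-D3(BJ)/def2-SVP and stay the same at both levels. At B3LYP-D3(BJ)/def2-SVP this step's reaction energy is -41.5 kcal/mol; at B3LYP-D3(BJ)/def2-TZVP it is -35.0 kcal/mol; that is a shift of +6.5 kcal/mol. Among the 182 steps counted for this class, shifts run from +4.1 kcal/mol to +6.1 kcal/mol in eight cases of ten, with a median of +5.2 kcal/mol; among those counted, this step lies over that span. On a further step of the class, the estimate of the reaction energy at B3LYP-D3(BJ)/def2-TZVP is the value at B3LYP-D3(BJ)/def2-SVP plus 5.2 kcal/mol, usually to within 1.1 kcal/mol, that span's farthest reach from its median; what the margin covers is the shift's spread among the counted steps, not the error of either level. This step by the rule: -41.5 kcal/mol plus 5.2 kcal/mol comes to -36.3 kcal/mol; at B3LYP-D3(BJ)/def2-TZVP the calculation gives -35.0 kcal/mol; the two values lie 1.3 kcal/mol apart, outside the margin; without the median shift the two values lie 6.5 kcal/mol apart.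

How often such an estimate holds was counted on some computed cases of the class; for further cases it may hold less often.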